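`C[N:8]=[N+:9]=[N-:1].COC(OC)[CH:2]=[C:3](C)C`

The azide carries a methyl group on N8, the nitrogen at one end of its chain of three. N9, in the middle, bears a formal positive charge, and N1, at the other end, bears a formal negative charge and no substituent. In the alkene, C3 carries two methyl groups and no hydrogen, and C2 carries one hydrogen and a carbon that holds two methoxy groups. That carbon stands next to the reacting atoms, and no bond to it changes as drawn. The reaction as drawn is `C[N:8]=[N+:9]=[N-:1].COC(OC)[CH:2]=[C:3](C)C>>COC(OC)[C@@H:2]1[N:1]=[N:9][N:8](C)[C:3]1(C)C`. As drawn, from left to right, this step is a 1,3-dipolar cycloaddition of an azide to an alkene. Read from the drawing, N8 becomes bonded to the carbon with the two methyl groups and N1 to the carbon with the hydrogen, so two bonds form, N8-C3 and N1-C2. N8-N9 drops to a single bond, and C3-C2 drops to a single bond. The product `COC(OC)[C@@H:2]1[N:1]=[N:9][N:8](C)[C:3]1(C)C` holds a ring of five members with three nitrogen atoms in a row and a double bond between the two that carry no methyl group. C3 then has four bonds to heavy atoms: two to methyl carbons, one to N8 and one to C2. At the transition state the five atoms N8, N9, N1, C2 and C3 form a ring. What the drawing leaves open is how high the path climbs and where on it the transition state stands.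

Unless the sentence names something else, read every energy as electronic energy at B3LYP-D3(BJ)/def2-SVP in the gas phase and every barrier as measured from the complex of the two partners. Bond orders are Wiberg bond orders in the IAO basis. The path has a single stage. The bonds to look at are N8-C3 and N1-C2. Where does the transition state lie? 42% of the stretch of the path in which the bonds change lies before the transition state. Once 42% of the stretch of the path in which the bonds change lies behind, the electronic energy at B3LYP-D3(BJ)/def2-SVP in the gas phase has come to 21.0 kcal/mol above the complex of the two partners; N8-C3 measures 2.19 Å (bond order 0.29), N1-C2 measures 2.13 Å (0.36). How high is the climb? The step faces a barrier that comes to 21.0 kcal/mol in electronic energy above the complex of the two partners at B3LYP-D3(BJ)/def2-SVP in the gas phase, and beside it stands a barrier that comes to 25.2 kcal/mol in electronic energy above the complex of the two partners at ωB97M-V/def2-TZVP//B3LYP-D3(BJ)/def2-SVP in the gas phase. How far have the two forming bonds come at the transition state? Early or late is judged here by the bond orders: on average the two forming bonds have come 34% of their way at the transition state (early under 40%, late over 60%), which makes it early; the place on the way, in per cent of the stretch, is a second measure. Near the close of the stretch, where do N8-C3 and N1-C2 stand? Once 99% of the stretch of the path in which the bonds change lies behind, the electronic energy at B3LYP-D3(BJ)/def2-SVP in the gas phase has come to 10.2 kcal/mol below the complex of the two partners; N8-C3 measures 1.62 Å (bond order 0.86), N1-C2 measures 1.55 Å (0.94). From the point at 99% of that stretch the energy has 8.0 kcal/mol yet to fall to the minimum at the product end of the path. The step has a -18.2 kcal/mol reaction energy in electronic energy between the minima at the two ends of the path at B3LYP-D3(BJ)/def2-SVP in the gas phase.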